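`COC(=O)[C:2](/[CH:7]=[CH:5]/COC[CH:4]=[CH2:9])=[CH2:1]`

The forecaster pictured a four-carbon diene running from C1 through C2 and C7 to C5 and an alkene at C4 and C9 on seeing this step on our board: `COC(=O)[C:2](/[CH:7]=[CH:5]/COC[CH:4]=[CH2:9])=[CH2:1]>>COC(=O)[C:2]1=[CH:7][C@@H:5]2COC[C@@H:4]2[CH2:9][CH2:1]1`. As drawn, from left to right, this step is an intramolecular Diels-Alder reaction.

Let us read the drawing slowly before anyone reaches for a number. The ester group sits on C2, the inner carbon of that chain. C5 carries a methylene group, then comes the ether oxygen, then a second methylene group, and that second one is attached to C4. So three atoms link C5 to C4 through the chain. Two bonds form, C5-C4 and C1-C9. As drawn, C5-C7 drops to a single bond, C2-C1 drops to a single bond, C4-C9 drops to a single bond, and C7-C2 rises to a double bond. The product on the board is a six-membered carbon ring fused to a five-membered ring that holds the oxygen, and the ester group stays on the ring double bond.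

From these structures one would expect a step with only a mild polar bias. The forecaster reasoned that the ester group would draw density from the diene, and it judged that the plain alkene partner would offer no strong push. The forecaster argued that closing the oxygen ring would cost some energy and restrict the tether, so the barrier should be raised by it. The forecaster reasoned that the tether should decide which new bond leads. It expected C5-C4 to be held close by the chain and to be the shorter bond at the transition state, with C1-C9 the longer of the two. The forecaster judged that the transition state would sit midway between reactant and product.

With that on the board, we turn to the calculation and look at the new bonds one at a time. Take the bond that closes the oxygen ring: the optimised structure has C5-C4 measuring 2.38 Å at the transition state, and the forecast of 2.15 Å for C5-C4 was 0.23 Å too short. On the other end of the diene we come to C1-C9 measuring 2.19 Å. The forecast of 2.35 Å for C1-C9 was 0.16 Å too long. To see what these distances are heading for, we look along to C5-C4 measuring 1.55 Å at the product end of the path and C1-C9 measuring 1.53 Å.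

How far have the bonds come? Here we count bond orders. The bond orders are of Wiberg's kind, in the IAO basis and the charges are IAO charges, at B3LYP-D3(BJ)/def2-SVP. The two new bonds carry a C5-C4 bond order of 0.26 at the transition state and a C1-C9 bond order of 0.39. Among the bonds that the drawing rewrites in the diene, we read a C7-C2 bond order of 1.30, a C5-C7 bond order of 1.56 and a C2-C1 bond order of 1.44. The alkene partner has a C4-C9 bond order of 1.55. On the board we write that C5-C4 stands at 26% of its change in bond order, and C1-C9 stands at 38% of its change in bond order. On average the two forming bonds stand at 32% of their change in bond order. That brings us to where the saddle point sits. The blind forecast that the transition state would be central does not hold: this is an early transition state. What of the path itself? Along the path the bonds change in one stage, with a synchronicity of 0.81 at the transition state.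

Only now do we need energies. The level is ωB97M-V/def2-TZVP//B3LYP-D3(BJ)/def2-SVP in the gas phase, the energies are given in electronic energy and a barrier is counted from the minimum at the reactant end of the path, unless something else is named. Looking across the step as a whole, the calculation arrives at a -45.4 kcal/mol reaction energy between the minima at the two ends of the path, in electronic energy at ωB97M-V/def2-TZVP//B3LYP-D3(BJ)/def2-SVP in the gas phase. Last comes the height of the climb itself, and the calculation gives a 19.7 kcal/mol barrier above the minimum at the reactant end of the path, in electronic energy at ωB97M-V/def2-TZVP//B3LYP-D3(BJ)/def2-SVP in the gas phase. The blind forecast of 24.0 kcal/mol for the barrier in electronic energy above the minimum at the reactant end of the path at ωB97M-V/def2-TZVP//B3LYP-D3(BJ)/def2-SVP in the gas phase was 4.3 kcal/mol too high.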